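How high is the barrier to the one new carbon-carbon bond in this step?

The reaction as drawn is `CC(C)=CC(C/C(C)=C/[C@H]([C@@H]1COC([C:3]1=[CH2:4])=O)O)=O.C1[CH:1]CCCC1>>[C:3]1([CH2:4][CH:1]2CCCCC2)[C@H]([C@@H](/C=C(/CC(C=C(C)C)=O)C)O)COC1=O`. The change drawn is an addition of a carbon radical to the methylene carbon of an alkene that bears a carbonyl group.

Which bonds have to change? C4-C1 forms, and no bond is drawn as breaking. C4-C3 falls to a single bond. In the reactants the unpaired electron stands on C1 of the cyclohexyl radical, and in the drawn product it stands on C3.

What sits around the reacting atoms? The substrate holds a five-membered ring with an ester group in it. C3 is a member of that ring and is bonded to the carbonyl carbon of the ester group. C4 is a methylene group outside the ring. C1 is a ring carbon of the cyclohexyl radical, and it carries one hydrogen and two further carbons.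

How long are the two bonds at the saddle point? The optimised structure has C4-C1 at 2.34 Å at the transition state and C4-C3 measuring 1.35 Å at the saddle.

What stands on either side of that picture? The substrate shows C4-C3 at 1.32 Å at the reactant end. The product has a C4-C3 separation of 1.48 Å in the path's last minimum and C4-C1 measuring 1.55 Å at the end of the path.

How high, then, is the barrier? For the energies, gas-phase electronic energy is meant, counted from the complex of both partners. Structures and energies come from OrbMol v2 (a neural network potential). The calculation puts this step at a barrier of 2.5 kcal/mol. The barrier counts from one arrangement and conformer of the partners, and a lower one is not ruled out.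

And the energy balance of the step? The product side comes with a reaction energy of -28.2 kcal/mol between the minima at either end. The potential imitates ωB97M-V in def2-TZVPD.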